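Let us start with what the forecaster could see, and what it could not. It had the two drawn structures, the list of bonds that change, the method and the medium. It had no energy, no length and no bond order. Here is the reactant on the board, `[H]/[O+:7]=[C-:5]/[CH:9](C)/[C:8](N)=C/N`, and beside it the product, `C/[CH:9]=[C:5]([OH:7])\[C:8](N)=C\N`.

We read the drawing together. C5 carries a formal negative charge and O7, with its hydrogen, a formal positive one. C5 is bonded to C9, and C9 bears a methyl group and C8. C8 bears an amino group and is doubly bonded to a carbon with a second amino group. In the step, C5-C8 forms and C8-C9 breaks. The group at C8 therefore moves from C9 to its neighbour C5. In the drawing, C5-C9 rises to a double bond and C5-O7 drops to a single bond. C5, C8 and C9 make up a three-membered ring at the transition state, and O7 stays outside it.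

Now the forecast. The forecaster pictured C5 as a carbene centre with an empty orbital, partly filled by the lone pair of the neighbouring oxygen. It reasoned that this filling should make the shift sluggish. The forecaster thought that the migrating carbon, enriched by its two amino groups, could lean toward C5 through its own pi system, and it expected this to compensate. The forecaster concluded that the barrier should be moderate. The forecaster judged the product to be a very stable conjugated alkene, so it expected a strongly exothermic step. The transition state should then look like the reactant, in the forecaster's view. The old bond was expected to be only somewhat stretched, while the new contact was expected to be still long. The forecaster expected an early transition state.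

We turn to the optimised saddle point and begin with the new bond. For reference, the finished bond has C5-C8 at 1.47 Å at the product end of the path. The saddle point shows C5-C8 at 1.61 Å at the transition state. On that distance, the forecast of 1.95 Å for C5-C8 was 0.34 Å too long.

Next comes the bond that is given up. It starts with C8-C9 at 1.53 Å at the reactant end of the path. In the three-membered ring we find C8-C9 at 1.87 Å at the transition state. The forecast of 1.80 Å for C8-C9 was 0.07 Å too short, which counts as a hit.

Lengths are one way to look at this ring, and bond orders are another. A word on terms: by bond order is meant the Wiberg bond order in the IAO basis, by charge the IAO charge, at B3LYP-D3(BJ)/def2-SVP. The computed structure has a C5-C8 bond order of 0.77 at the transition state and a C8-C9 bond order of 0.47. Counted as progress, C5-C8 has covered 69% of the way to its product bond order, and C8-C9 has covered 50% of the way to its product bond order. For the pair, the two forming and breaking bonds have made 60% of their change in bond order on average. Where does that put the saddle point on the path? The blind forecast that the transition state would be early does not hold: the transition state is central.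

What remains is the height of the climb. Our convention for energies: barriers are counted from the minimum at the reactant end of the path; unless something else is named they are given in electronic energy, in the gas phase, at M06-2X/def2-TZVP//B3LYP-D3(BJ)/def2-SVP. The end points of the path are separated by a -46.0 kcal/mol reaction energy in electronic energy between the minima at the two ends of the path at M06-2X/def2-TZVP//B3LYP-D3(BJ)/def2-SVP in the gas phase. For the migration itself the calculation gives a barrier of 23.1 kcal/mol in electronic energy above the minimum at the reactant end of the path at M06-2X/def2-TZVP//B3LYP-D3(BJ)/def2-SVP in the gas phase. As for the height, the blind forecast of 18.0 kcal/mol for the barrier in electronic energy above the minimum at the reactant end of the path at M06-2X/def2-TZVP//B3LYP-D3(BJ)/def2-SVP in the gas phase was 5.1 kcal/mol too low.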